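Bonds to make, reading `[CH:5]#[N+:9][CH2-:1].C[C:7]#[C:6]c1ccccc1Cl>>C[C:7]1=[C:6](c2ccccc2Cl)[CH:5]=[N:9][CH2:1]1`: C5-C6 and C1-C7, both new. As drawn, nothing has to break outright. C6-C7 is a triple bond in the alkyne on the left and a double bond in the ring on the right, and C5-N9 likewise goes from a triple bond to a double bond. In `[CH:5]#[N+:9][CH2-:1]` the nitrogen N9 stands in the middle, joined to C5 and to the methylene end C1, with a formal plus on N9 and a formal minus on C1. In `C[C:7]#[C:6]c1ccccc1Cl`, C6 carries the chlorophenyl ring, with its chlorine ortho to the alkyne, and C7 carries the methyl group. So C5 ends up bonded to the aryl-bearing carbon and C1 to the methyl-bearing carbon. The product `CC1=C(c2ccccc2Cl)C=NC1` holds a five-membered ring.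

The step drawn here, read from left to right, is a 1,3-dipolar cycloaddition of a nitrile ylide to an alkyne.

Two questions for later me. How high is the barrier at each level of theory? And what does going from one level to another do to that number?

The saddle point and the minima on both sides were optimised at B3LYP-D3(BJ)/def2-SVP, and every other level below is a single point on those geometries. The level here is B3LYP-D3(BJ)/def2-SVP in the gas phase and the kind of energy electronic energy, save where another is named; a barrier is measured from the separated molecules.

Shifts come first, starting with the one level that carries a different name from the other three. With B3LYP-D3(BJ)/def2-SVP as the reference, M06-2X/6-31G(d)//B3LYP-D3(BJ)/def2-SVP moves the barrier, counted from the separated molecules, by no more than 0.8 kcal/mol, which counts as about the same, in electronic energy in the gas phase. The remaining three share one functional, and each has its own basis set. With B3LYP-D3(BJ)/def2-SVP as the reference, ωB97X-D/def2-SVP//B3LYP-D3(BJ)/def2-SVP gives a barrier, counted from the separated molecules, that is 2.7 kcal/mol higher, in electronic energy in the gas phase. Next basis set: with B3LYP-D3(BJ)/def2-SVP as the reference, ωB97X-D/6-311+G(d,p)//B3LYP-D3(BJ)/def2-SVP gives a barrier, counted from the separated molecules, that is 3.2 kcal/mol higher, in electronic energy in the gas phase. And the last one: with B3LYP-D3(BJ)/def2-SVP as the reference, ωB97X-D/def2-TZVP//B3LYP-D3(BJ)/def2-SVP gives a barrier, counted from the separated molecules, that is 4.7 kcal/mol higher, in electronic energy in the gas phase.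

Now the barriers themselves, in the same order of levels. The optimisation level gives a barrier of 7.7 kcal/mol at B3LYP-D3(BJ)/def2-SVP in the gas phase, in electronic energy, above the separated molecules. The first single point comes to a barrier of 8.5 kcal/mol at M06-2X/6-31G(d)//B3LYP-D3(BJ)/def2-SVP in the gas phase, in electronic energy, above the separated molecules. Next in line stands a barrier of 10.4 kcal/mol at ωB97X-D/def2-SVP//B3LYP-D3(BJ)/def2-SVP in the gas phase, in electronic energy, above the separated molecules. Then comes a barrier of 10.9 kcal/mol at ωB97X-D/6-311+G(d,p)//B3LYP-D3(BJ)/def2-SVP in the gas phase, in electronic energy, above the separated molecules. The last entry is a barrier of 12.4 kcal/mol at ωB97X-D/def2-TZVP//B3LYP-D3(BJ)/def2-SVP in the gas phase, in electronic energy, above the separated molecules.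

Reaction energies get their own note, with the levels in the same order again. What does forming the ring come to, from the separate molecules to the product? The calculation starts from a reaction energy of -89.4 kcal/mol at B3LYP-D3(BJ)/def2-SVP in the gas phase, in electronic energy, between the separate, relaxed molecules of the two sides. The first single point shows a reaction energy of -96.0 kcal/mol at M06-2X/6-31G(d)//B3LYP-D3(BJ)/def2-SVP in the gas phase, in electronic energy, between the separate, relaxed molecules of the two sides. After it stands a reaction energy of -97.6 kcal/mol at ωB97X-D/def2-SVP//B3LYP-D3(BJ)/def2-SVP in the gas phase, in electronic energy, between the separate, relaxed molecules of the two sides. Then comes a reaction energy of -94.5 kcal/mol at ωB97X-D/6-311+G(d,p)//B3LYP-D3(BJ)/def2-SVP in the gas phase, in electronic energy, between the separate, relaxed molecules of the two sides. The list closes with a reaction energy of -92.4 kcal/mol at ωB97X-D/def2-TZVP//B3LYP-D3(BJ)/def2-SVP in the gas phase, in electronic energy, between the separate, relaxed molecules of the two sides.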